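`[CH:5]#[N+:8][O-:1].CC[C:6](C)=[CH2:9]>>CC[C@@:6]1(C)[O:1][N:8]=[CH:5][CH2:9]1`

`Br[C:5]#[N+:8][O-:1].CC[C:6](C)=[CH2:9]>>CC[C@:6]1(C)[O:1][N:8]=[C:5](Br)[CH2:9]1`

The two reactions drawn here belong to one class: read from left to right, each is a 1,3-dipolar cycloaddition of a nitrile oxide to an alkene.

Apart from the hand drawn at C6 of the product, which is arbitrary since each reaction gives both enantiomers, one substituent is all that changes between the two drawings: the hydrogen member has hydrogen on C5 of the nitrile oxide, and the bromo member has bromine there. That group sits directly on a reacting atom, the carbon that takes a new bond. In each nitrile oxide the atoms run C5, N8, O1, with a positive charge on N8 and a negative one on O1. The partner in both members is the same alkene: C9 is its methylene end, and C6 carries a methyl and an ethyl group. Two bonds form in both reactions, C5-C9 and O1-C6, and no bond breaks. C5-N8 drops to a double bond and C9-C6 drops to a single bond. Each product is an isoxazoline, a ring of five atoms running O1, N8, C5, C9, C6, which still carries the member's group on C5 and the methyl and ethyl groups on C6.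

Both kinds of energy are asked on one set of geometries, optimised at B3LYP-D3(BJ)/def2-SVP, with the harmonic frequencies from there; a gap is called only where it is larger than 1.0 kcal/mol; the level and the medium stay the same throughout: B3LYP-D3(BJ)/def2-SVP, in the gas phase; either member's barrier starts from the separated molecules; a free energy here means 298.15 K and an ideal gas at 1 atm for every molecule; from two separated molecules a barrier in free energy also counts the free motion that is lost when the two move as one at the saddle point, which the electronic energy leaves out.

In electronic energy the barrier is 9.5 kcal/mol for the hydrogen member and 4.9 kcal/mol for the bromo member; the gap is 4.6 kcal/mol, and the lower barrier is the bromo member's.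

In free energy the calculation gives 21.1 kcal/mol for the hydrogen member and 16.6 kcal/mol for the bromo member: the two lie 4.5 kcal/mol apart, and the bromo member has the lower barrier.

Going from electronic energy to free energy, the barrier of the hydrogen member moves by +11.6 kcal/mol, that of the bromo member by +11.7 kcal/mol: the gap (the bromo member's barrier less the hydrogen member's) goes from -4.6 kcal/mol to -4.5 kcal/mol and so moves by 0.1 kcal/mol.

With 781 pairs of 884 reactions of this class counted, a barrier's move has a median size of 13.0 kcal/mol, a gap's move one of 0.4 kcal/mol, and eight of ten gaps move by no more than 0.8 kcal/mol; 445 of the pairs have a gap that is called in electronic energy: in free energy the order is kept in 367 of these, turned round in none and too close to call in 78; this pair is among those counted.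

Where a further pair of the class comes in, carry the gap over from electronic energy to free energy unchanged and allow 0.8 kcal/mol, which covers eight cases of ten; a barrier by itself moves by 13.0 kcal/mol in the median, at least twice as far as a gap (0.4 kcal/mol); none of these numbers says how accurate the harmonic treatment is.

Worked on this pair: a move of 0.1 kcal/mol, within the 0.8 kcal/mol that eight of ten keep; the bromo member has the lower barrier in electronic energy and in free energy alike: the order holds.

How often such an estimate holds was counted on some computed cases of the class; for further cases it may hold less often.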